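Notes to self on the ring closure `C/[N:8]=[C:2](\C)[C:9](O)=[CH2:7]>>C[N:8]1[CH2:7][C:9](O)=[C:2]1C`. Start with what is attached where. In `C/[N:8]=[C:2](\C)[C:9](O)=[CH2:7]` the imine nitrogen N8 carries a methyl group and is doubly bonded to C2, which carries a methyl group of its own. C2 is singly bonded to C9, the carbon with the hydroxyl group, and C9 is doubly bonded to the terminal methylene C7. So the chain to look at is N8, C2, C9, C7, with a double bond at each end and a single bond in the middle.

In `C[N:8]1[CH2:7][C:9](O)=[C:2]1C` N8 is joined to C7, so a ring of four atoms is drawn, and the double bond now stands between C9 and C2. Read bond by bond: C7-N8 forms, C9-C7 drops to a single bond, C9-C2 rises to a double bond, C2-N8 drops to a single bond. One new bond, no bond broken. At the saddle point the reacting atoms form a ring of four atoms as well.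

The saddle point and the minima on both sides were optimised at B3LYP-D3(BJ)/def2-SVP in the gas phase; every other level is a single point on those geometries. Questions to carry along: how high is the barrier at the geometry's own level? What does each of the other levels give for it, and what for the reaction energy?

Convention for these notes: unless something else is named, an energy here is an electronic energy at B3LYP-D3(BJ)/def2-SVP in the gas phase, and a barrier is counted from the minimum at the reactant end of the path. For the closure the calculation finds a barrier of 50.3 kcal/mol in electronic energy above the minimum at the reactant end of the path at B3LYP-D3(BJ)/def2-SVP in the gas phase. The ring product comes with a 20.1 kcal/mol reaction energy in electronic energy between the minima at the two ends of the path at B3LYP-D3(BJ)/def2-SVP in the gas phase.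

Next the same functional name with the dispersion term left off. The single points yield a barrier of 50.3 kcal/mol in electronic energy above the minimum at the reactant end of the path at B3LYP/def2-SVP//B3LYP-D3(BJ)/def2-SVP in the gas phase. As for the shift, going from B3LYP-D3(BJ)/def2-SVP to B3LYP/def2-SVP//B3LYP-D3(BJ)/def2-SVP, in electronic energy in the gas phase, moves the barrier, counted from the minimum at the reactant end of the path, by 0.0 kcal/mol, which counts as about the same. Between the two ends this level has a 19.7 kcal/mol reaction energy in electronic energy between the minima at the two ends of the path at B3LYP/def2-SVP//B3LYP-D3(BJ)/def2-SVP in the gas phase.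

Then the remaining level in my set. Here the computed climb is a barrier of 52.4 kcal/mol in electronic energy above the minimum at the reactant end of the path at M06-2X/def2-TZVP//B3LYP-D3(BJ)/def2-SVP in the gas phase. The two ends are separated by an 18.4 kcal/mol reaction energy in electronic energy between the minima at the two ends of the path at M06-2X/def2-TZVP//B3LYP-D3(BJ)/def2-SVP in the gas phase. Against the geometry's own level, going from B3LYP-D3(BJ)/def2-SVP to M06-2X/def2-TZVP//B3LYP-D3(BJ)/def2-SVP, in electronic energy in the gas phase, raises the barrier, counted from the minimum at the reactant end of the path, by 2.1 kcal/mol.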